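Question: what does the step `COC(OC)[C@H:1]1[S:6][CH:5]=[C:3]1C>>COC(OC)/[CH:1]=[C:3](\C)[CH:5]=[S:6]` involve, bond by bond, and what does it cost?

The bond that has to break is S6-C1, and the drawing marks no new bond between atoms that were apart. In the drawing, C3-C1 rises to a double bond, S6-C5 rises to a double bond, and C5-C3 drops to a single bond. The reactant is a four-membered ring of three carbon atoms and one sulfur atom. C1 carries the dimethoxymethyl group and a hydrogen, C3 a methyl group and C5 a hydrogen, and S6 has no substituent. In the open-chain product, the dimethoxymethyl group stays on C1, C3 keeps its methyl group, and the sulfur atom forms the double-bonded end of the chain at C5. The step drawn here, read from left to right, is a four-electron ring opening of a 2H-thiete.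

Three things are open. How far has S6-C1 stretched at the transition state, and have the neighbouring ring bonds kept pace with it? Which end of the breaking bond takes up electrons as it parts? How high does the path climb, and where does it end?

Throughout, bond orders are Wiberg bond orders in the IAO basis and charges are IAO charges, at B3LYP-D3(BJ)/def2-SVP. The calculation has S6-C1 measuring 1.88 Å at the reactant end of the path and S6-C1 measuring 2.47 Å at the transition state. In bond order, the same structure shows S6-C1 with a bond order of 0.58, and S6-C1 stands at 46% of its change in bond order. Around the ring, this saddle point has S6-C5 with a bond order of 1.38, C3-C1 with a bond order of 1.29 and C5-C3 with a bond order of 1.54. As for the course of the path, the saddle point is central, and the path runs in one stage.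

At the sulfur end, the calculation shows S6 with a charge of 0.09 e at the reactant end of the path and S6 with a charge of -0.07 e at the transition state. At the carbon end stand C1 with a charge of -0.17 e at the reactant end of the path and C1 with a charge of -0.06 e at the transition state.

Now the energies: the level is ωB97M-V/def2-TZVP//B3LYP-D3(BJ)/def2-SVP in the gas phase, the energies are given in electronic energy and a barrier is counted from the minimum at the reactant end of the path, unless something else is named. The climb to this saddle point comes out as a 28.3 kcal/mol barrier above the minimum at the reactant end of the path, in electronic energy at ωB97M-V/def2-TZVP//B3LYP-D3(BJ)/def2-SVP in the gas phase. For the open-chain product, the step closes with a reaction energy that comes to 0.5 kcal/mol between the minima at the two ends of the path, in electronic energy at ωB97M-V/def2-TZVP//B3LYP-D3(BJ)/def2-SVP in the gas phase.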